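The question is how high the barrier of the step `Fc1ccc([N:3]=[N+:8]=[N-:5])cc1.FC(F)C[C:1]#[CH:7]>>Fc1ccc(-[n:3]2[n:8][n:5][c:1](CC(F)F)[cH:7]2)cc1` is, and how far that number differs from level to level on one set of optimised structures.

Two bonds have to be made, N3-C7 and N5-C1, and none is drawn as breaking. The azide nitrogens N3, N8 and N5 and the alkyne carbons C1 and C7 end up in one five-membered ring of the product, with the fluorophenyl group on N3 and the difluoroethyl group on C1. As drawn, from left to right, this step is a 1,3-dipolar cycloaddition of an azide to an alkyne.

The saddle point and the minima on both sides were optimised at B3LYP-D3(BJ)/def2-SVP, and every other level here is a single point on those structures. At the saddle point the reacting atoms N3, N8, N5, C1 and C7 form a ring of five atoms. The setting, unless another is named: electronic energy, B3LYP-D3(BJ)/def2-SVP, the gas phase, with a barrier measured from the separated molecules.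

How high is the saddle point at the level of its own geometry, and what energy lies between the two sides? The calculation gives a barrier of 13.7 kcal/mol in electronic energy above the separated molecules at B3LYP-D3(BJ)/def2-SVP in the gas phase. Beside it stands a reaction energy that comes to -73.5 kcal/mol in electronic energy between the separate, relaxed molecules of the two sides at B3LYP-D3(BJ)/def2-SVP in the gas phase.

What do single points on these structures give? Start with one functional on one basis set, which yields a barrier of 18.0 kcal/mol in electronic energy above the separated molecules at B3LYP/6-31G(d)//B3LYP-D3(BJ)/def2-SVP in the gas phase, along with a reaction energy that comes to -69.7 kcal/mol in electronic energy between the separate, relaxed molecules of the two sides at B3LYP/6-31G(d)//B3LYP-D3(BJ)/def2-SVP in the gas phase. From B3LYP-D3(BJ)/def2-SVP to B3LYP/6-31G(d)//B3LYP-D3(BJ)/def2-SVP the barrier, counted from the separated molecules, rises by 4.3 kcal/mol; both barriers are in electronic energy in the gas phase.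

The same functional and basis set, now carrying the dispersion term, yield a barrier of 12.4 kcal/mol in electronic energy above the separated molecules at B3LYP-D3(BJ)/6-31G(d)//B3LYP-D3(BJ)/def2-SVP in the gas phase, along with a reaction energy that comes to -75.5 kcal/mol in electronic energy between the separate, relaxed molecules of the two sides at B3LYP-D3(BJ)/6-31G(d)//B3LYP-D3(BJ)/def2-SVP in the gas phase. From B3LYP-D3(BJ)/def2-SVP to B3LYP-D3(BJ)/6-31G(d)//B3LYP-D3(BJ)/def2-SVP the barrier, counted from the separated molecules, falls by 1.3 kcal/mol; both barriers are in electronic energy in the gas phase.

What does another functional give on that basis set? Here the step has a barrier of 17.9 kcal/mol in electronic energy above the separated molecules at M06-2X/6-31G(d)//B3LYP-D3(BJ)/def2-SVP in the gas phase, along with a reaction energy that comes to -78.9 kcal/mol in electronic energy between the separate, relaxed molecules of the two sides at M06-2X/6-31G(d)//B3LYP-D3(BJ)/def2-SVP in the gas phase. From B3LYP-D3(BJ)/def2-SVP to M06-2X/6-31G(d)//B3LYP-D3(BJ)/def2-SVP the barrier, counted from the separated molecules, rises by 4.2 kcal/mol; both barriers are in electronic energy in the gas phase.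

The remaining level differs in functional and in basis set alike. It yields a barrier of 21.7 kcal/mol in electronic energy above the separated molecules at ωB97X-D/def2-TZVP//B3LYP-D3(BJ)/def2-SVP in the gas phase, along with a reaction energy that comes to -72.3 kcal/mol in electronic energy between the separate, relaxed molecules of the two sides at ωB97X-D/def2-TZVP//B3LYP-D3(BJ)/def2-SVP in the gas phase. From B3LYP-D3(BJ)/def2-SVP to ωB97X-D/def2-TZVP//B3LYP-D3(BJ)/def2-SVP the barrier, counted from the separated molecules, rises by 8.0 kcal/mol; both barriers are in electronic energy in the gas phase.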